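Look at the two structures as drawn, `CC(C)[C:3]1=[C:7](Cl)[C:8](=[O:1])[C:10](=[O:9])[O:4]1` and `[O:9]=[C:10]1[O:4][C:3](c2ccccn2)=[C:7](Cl)[C:8]1=[O:1]`. What do they share? Both have a five-membered ring with chlorine on C7, a carbonyl oxygen on C8 and another on C10. What differs? Only the group on C3, isopropyl in one member and 2-pyridyl in the other. Now ask what the reaction does to the atoms around that group. Two bonds break, O4-C10 and C10-C8, and C10 leaves with O9 as carbon monoxide. O4-C3 and C7-C8 rise to double bonds, C10-O9 rises to a triple bond, and C7-C3 drops to a single bond. You can see, then, that the varied group sits directly on a reacting atom.

What would you predict from that alone? The forecaster reasoned that an aryl ring on C3 would extend conjugation across the new ketone and ketene, stabilising both the transition state and the product. It argued that the pyridyl ring would accommodate the electron flow from O4 toward C3 better than a saturated group. The forecaster assumed that isopropyl would offer no such extended conjugation. It thought that the loss of some conjugation from the reactant would trim the advantage of the pyridyl ring. The forecaster expected the 2-pyridyl member to have the lower barrier, and it guessed a definite gap between the two.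

From here on, what follows is electronic energy at ωB97M-V/def2-TZVP on geometries from B3LYP-D3(BJ)/def2-SVP in the gas phase wherever nothing else is named, with each barrier counted from the reactant at its lowest located minimum. The blind forecast that the 2-pyridyl member would have the lower barrier does not hold: the barrier in electronic energy above the reactant at its lowest located minimum at ωB97M-V/def2-TZVP//B3LYP-D3(BJ)/def2-SVP in the gas phase for the isopropyl member, 31.0 kcal/mol, is lower than that for the 2-pyridyl member, 33.1 kcal/mol. And the size of the gap? The blind forecast of 1.5 kcal/mol for the gap by which the 2-pyridyl member would lie below the other, both barriers taken in electronic energy above the reactant at its lowest located minimum at ωB97M-V/def2-TZVP//B3LYP-D3(BJ)/def2-SVP in the gas phase, came out 3.6 kcal/mol too large. Read from the isopropyl member across to its partner, the barrier in electronic energy above the reactant at its lowest located minimum at ωB97M-V/def2-TZVP//B3LYP-D3(BJ)/def2-SVP in the gas phase of the 2-pyridyl member lies 2.1 kcal/mol above that of the isopropyl member.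

Now turn to the transition states, with one word on terms: by bond order is meant the Wiberg bond order in the IAO basis, by charge the IAO charge, at B3LYP-D3(BJ)/def2-SVP. O4 stands next to C3, and O4-C10 is the bond to ask about next, then C10-C8. The isopropyl member shows O4-C10 at 2.16 Å and C10-C8 at 2.16 Å at the transition state of the isopropyl member. The 2-pyridyl member shows O4-C10 at 2.14 Å and C10-C8 at 2.12 Å at the transition state of the 2-pyridyl member. Setting the two side by side, the two members are about the same in the O4-C10 distance, the charge on O4, the charge on C10 and the charge on C8, all at the transition state. What about C10-C8? C10-C8 at the transition state of the isopropyl member, 2.16 Å, is longer than that bond at the transition state of the 2-pyridyl member, 2.12 Å. Within the 2-pyridyl member, at the transition state of the 2-pyridyl member, C10-C8 is less advanced than O4-C10. And where on the path do these saddle points stand? The transition state is late in both members.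

Where does the step end? The reaction energy in electronic energy between the separate, relaxed molecules of the two sides at ωB97M-V/def2-TZVP//B3LYP-D3(BJ)/def2-SVP in the gas phase for the isopropyl member, 19.0 kcal/mol, and that for the 2-pyridyl member, 20.0 kcal/mol, are about the same. Finally, take the energies from the method that supplied the geometries: the barrier in electronic energy above the reactant at its lowest located minimum at B3LYP-D3(BJ)/def2-SVP in the gas phase for the isopropyl member, 30.7 kcal/mol, is lower than that for the 2-pyridyl member, 34.8 kcal/mol.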